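What has to be made and broken in `CC(C)/[CH:2]=[CH:1]\[CH2:7][N:9]=[N+:4]=[N-:3]>>CC(C)[C@H:2]([CH:1]=[CH2:7])[N:3]=[N+:4]=[N-:9]`?

The step drawn here, read from left to right, is a [3,3]-sigmatropic shift of an allylic azide (Winstein rearrangement).

N3-C2 has to be made and N9-C7 has to be broken. The reactant is an open chain: C7 is a methylene carbon that carries the azide group through N9, and it is bonded to C1, which is double-bonded to C2. C2 bears the isopropyl group and one hydrogen, and the double bond is drawn cis. In the azide group, N4 is the central nitrogen with a formal positive charge, and the terminal nitrogen N3 has the formal negative charge. In the product, N9 is the terminal nitrogen with the formal negative charge, C7-C1 rises to a double bond and C1-C2 drops to a single bond. C7 is the methylene end of a vinyl group, and C2 carries the isopropyl group, the vinyl group, the azide group and one hydrogen, drawn with one defined configuration.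

The geometries are those optimised in the gas phase, and a solvent model enters by single-point energies on them; barriers are heights above the reactant at its lowest located minimum; one level serves throughout, B3LYP-D3(BJ)/def2-SVP, and the energies are electronic.

For this step a barrier of 24.8 kcal/mol in the gas phase stands beside one of 23.9 kcal/mol in a conductor-like polarizable continuum model of toluene: the change of medium shifts the barrier by -0.9 kcal/mol.

Taking the 140 counted steps of the class together, the median of the shifts is -0.9 kcal/mol, and -1.4 kcal/mol to -0.4 kcal/mol is the span of eight in ten; this step belongs to those counted and lies within that span.

If a further step of this class is in question, take 0.9 kcal/mol off its barrier in the gas phase to estimate the one in the conductor-like model of toluene, in most cases within 0.5 kcal/mol, the span's greatest distance from the median; no error of a continuum model is in that margin, only the spread of the shift; with 0.5 kcal/mol of margin on 0.9 kcal/mol, eight cases of ten share the sign of the shift, while its size runs from -1.4 kcal/mol to -0.4 kcal/mol.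

For the step at hand, 24.8 kcal/mol less 0.9 kcal/mol gives 23.9 kcal/mol, the very value computed in the conductor-like model of toluene, to the tenth; with nothing taken off the gap would be 0.9 kcal/mol.

How often such an estimate holds was counted on some computed cases of the class; for further cases it may hold less often.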